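Bonds to sort out in `CC[C@@:1]1(C2CC2)[CH2:4][C:7](=O)[O:5]1>>CC[C:1](C1CC1)=[CH2:4].O=[C:7]=[O:5]`: C4-C7 and C1-O5 break, C4-C1 rises to a double bond, O5-C7 rises to a double bond. As drawn, from left to right, this step is a loss of carbon dioxide from a beta-lactone ([2+2] cycloreversion to an alkene).

Note to self, reading the reactant atom by atom: it is one molecule, and its lactone ring is four-membered. Going round, the ring runs C1, C4, C7, O5, and O5 is bonded back to C1. All four ring atoms are reacting atoms, so every bond of the ring is on my list of changes. C1 is the substituted ring carbon and the one stereocentre of the reactant. Outside the ring it bears an ethyl group and a cyclopropyl group, so it carries no hydrogen. C4 is a ring methylene, with two hydrogens and no substituent. C7 is the carbonyl carbon of the lactone: it has a double bond to the oxygen outside the ring, which has no label, and a single bond to O5. O5 is the ring oxygen, an ester-type oxygen between C7 and C1. None of the bonds of the ethyl group or of the three-membered ring of the cyclopropyl group changes, and no hydrogen changes its atom.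

One molecule in, two out. The first product, `[CH2:4]=[C:1](CC)C1CC1`, has a new carbon-carbon double bond: C1 now bears the ethyl and cyclopropyl groups and is a stereocentre no more, and C4 is a terminal methylene. The second, `O=[C:7]=[O:5]`, is carbon dioxide: C7 now has double bonds to O5 and to the unlabelled oxygen.

On geometries from B3LYP-D3(BJ)/def2-SVP throughout: electronic energies in the gas phase, with barriers from the reactant at its lowest located minimum. At M06-2X/def2-TZVP this step's barrier is 35.7 kcal/mol, at ωB97M-V/def2-TZVP 35.6 kcal/mol: a move by -0.1 kcal/mol. In its class, 166 steps computed alike, the same change comes to -0.6 kcal/mol in the median and to between -1.2 kcal/mol and 0.0 kcal/mol in eight of ten: this step lies inside that span. What to allow for on a next step of this class computed alike: 0.6 kcal/mol around the barrier at M06-2X/def2-TZVP with the class's median added, as in eight of ten or more of these steps. For this step too the sum came within the allowance: 35.1 kcal/mol, 0.5 kcal/mol from its barrier at ωB97M-V/def2-TZVP.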